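Start with what the drawing gives. The reaction is `Brc1ccc([C:8](=[O:2])[CH2:1][SiH3:6])cc1>>Brc1ccc([C:8]([O:2][SiH3:6])=[CH2:1])cc1`. The left side is an aryl ketone. C8 is the carbonyl carbon, with O2 on it by a double bond. One neighbour of C8 is a benzene ring with a bromine at the position opposite; the other neighbour is C1, a methylene carbon. That methylene carbon carries the silyl group, with Si6 as its silicon and three hydrogens on it. So the chain of reacting atoms runs Si6, C1, C8, O2, and the silicon starts on the carbon next to the carbonyl group. On the right side the same four atoms are there, joined differently. Si6 now sits on O2, C1 has become a methylene end with two hydrogens, and C8 still carries the ring. The ring and its bromine are drawn alike on both sides, and every hydrogen stays where it is.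

As drawn, from left to right, this step is a 1,3-shift of a silyl group from carbon to oxygen.

Reading across the arrow, Si6-O2 forms and Si6-C1 breaks. C8-O2 drops to a single bond, and C1-C8 rises to a double bond. Those are the bonds to keep an eye on along the path. What I want from the calculation is how high the climb goes and where on the path its top stands.

One convention: unless something else is named, an energy here is an electronic energy at B3LYP-D3(BJ)/def2-SVP in the gas phase and a barrier is counted from the minimum at the reactant end of the path. Another, for the bonds: the charges are IAO charges and the bond orders are of Wiberg's kind, in the IAO basis.

The atom to watch is Si6, with its distances to O2 and C1. 26% of the way along the stretch of the path in which the bonds change, the electronic energy at B3LYP-D3(BJ)/def2-SVP in the gas phase lies 15.2 kcal/mol above the minimum at the reactant end of the path; Si6-O2 measures 2.25 Å (bond order 0.14), Si6-C1 measures 1.97 Å (0.82).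

Where does the transition state lie? 62% of the stretch of the path in which the bonds change lies before the transition state. How far have the changing bonds come there, taken together as a pair? Early or late is judged here by the bond orders: on average the two forming and breaking bonds have come 55% of their way at the transition state (early under 40%, late over 60%), which makes it central; the place on the way, in per cent of the stretch, is a second measure.

How high is that top? The climb comes out as a 30.4 kcal/mol barrier in electronic energy above the minimum at the reactant end of the path at B3LYP-D3(BJ)/def2-SVP in the gas phase. Beside it stands a 26.5 kcal/mol barrier in electronic energy above the minimum at the reactant end of the path at ωB97M-V/def2-TZVP//B3LYP-D3(BJ)/def2-SVP in the gas phase.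

Read Si6 against O2 and C1 once more. 97% of the way along the stretch of the path in which the bonds change, the electronic energy at B3LYP-D3(BJ)/def2-SVP in the gas phase lies 11.2 kcal/mol above the minimum at the reactant end of the path; Si6-O2 measures 1.74 Å (bond order 0.73), Si6-C1 measures 2.63 Å (0.05).

From the point at 97% of that stretch the energy has 15.7 kcal/mol yet to fall to the minimum at the product end of the path. For the whole step, the calculation gives a -4.5 kcal/mol reaction energy in electronic energy between the minima at the two ends of the path at B3LYP-D3(BJ)/def2-SVP in the gas phase.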